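Bonds to make and break in `COC(OC)/[C:9]([CH:5](OC)OC)=[O+:4]/[O-:7]>>COC(OC)[C:9](=[C:5](OC)OC)[O:4][OH:7]`: H5-O7 is the one to make, H5-C5 the one to break. The step drawn here, read from left to right, is a 1,4-shift of a hydrogen from the syn alkyl group of a carbonyl oxide to its end oxygen.

Left side, `COC(OC)[C:9](=[O+:4][O-:7])[CH:5](OC)OC`, is the carbonyl oxide. C9 is its carbon, double-bonded to O4, and O4 is singly bonded to the end oxygen O7. The formal charges sit on those two oxygens: plus on O4, minus on O7. C9 has two carbon neighbours, C5 and the carbon of a dimethoxymethyl group. C5 carries two methoxy groups and H5, the one hydrogen it has.

Right side, `CO[C:5](OC)=[C:9]([O:4][OH:7])C(OC)OC`, is a vinyl hydroperoxide with no formal charges. H5 passes from C5 to O7, and the new bond H5-O7 gives the hydroperoxy group, attached to C9 through O4. C9-O4 drops to a single bond. C5-C9 rises to a double bond, the alkene of the product. One end of that alkene, C5, bears two methoxy groups; the other end, C9, bears the hydroperoxy group and the dimethoxymethyl group.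

Electronic energies in the gas phase are used throughout; reaction energies are differences between the reactant and the product, each at its lowest located minimum; one set of geometries, optimised at B3LYP-D3(BJ)/def2-SVP, serves both levels. For this step the calculation gives a reaction energy of -31.6 kcal/mol at M06-2X/def2-TZVP and of -29.8 kcal/mol at ωB97M-V/def2-TZVP; that is a shift of +1.8 kcal/mol. Over 62 counted steps of this class, the same change of level shifts the reaction energy by +1.7 kcal/mol in the median, by +1.3 kcal/mol to +2.2 kcal/mol in eight of ten; among those counted, this step lies inside that span. With a further step of this class in hand, the class's rule gives its reaction energy at ωB97M-V/def2-TZVP as the one at M06-2X/def2-TZVP plus 1.7 kcal/mol, usually to within 0.5 kcal/mol, that span's farthest reach from its median; the margin tells how well the one level can stand in for the other in this class, not how accurate either is. This step by the rule: -31.6 kcal/mol plus 1.7 kcal/mol comes to -29.9 kcal/mol, where ωB97M-V/def2-TZVP gives -29.8 kcal/mol; 0.1 kcal/mol apart, inside the margin.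

How often such an estimate holds was counted on some computed cases of the class; for further cases it may hold less often.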